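A methoxy group and a propyl chain are the groups beside the reacting atoms in `CCC[CH2:2][C:5][O:9]C>>CCC/[CH:2]=[CH:5]/[O:9]C`. The step drawn here, read from left to right, is a 1,2-shift of hydrogen in a singlet carbene.

The molecule on the left, `CCC[CH2:2][C:5][O:9]C`, is an unbranched chain of five carbons with the carbene centre at its end. That centre is C5. As drawn, it is bonded to two atoms, C2 and O9, and it bears no hydrogen. O9 links C5 to a methyl group, and this oxygen and its methyl make up the methoxy group. C2 is the methylene carbon next to the carbene centre. It bears two hydrogens, H2 and one without a label, and its fourth bond goes to the propyl chain. No atom of that chain stands among the atoms that change their bonds, and the same is true of the methyl carbon.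

Neither molecule has a ring, and neither drawn structure has a formal charge. Both sides hold the same atoms, so one molecule gives one isomeric molecule.

H2 is the atom that changes its carbon, and the two carbons involved are bonded to each other on both sides of the arrow. The H2-C2 bond breaks. The H2-C5 bond forms. C2-C5, a single bond on the left, rises to a double bond. C5-O9 is drawn as a single bond on both sides.

The product, `CCC/[CH:2]=[CH:5]/[O:9]C`, is an enol ether with a new C2-C5 double bond: C5 now bears the former H2 and O9, and C2 bears the propyl chain and one hydrogen.

In this class one molecule passes through the saddle point; level, geometries and harmonic frequencies: B3LYP-D3(BJ)/def2-SVP; an ideal gas, 298.15 K, 1 atm; barriers count from the reactant at its lowest located minimum. The Gibbs free energy of activation is the electronic barrier plus the changes in zero-point energy and thermal enthalpy, plus the entropy term, which is minus the temperature times the change in entropy. This reaction's barrier: 20.7 kcal/mol in electronic energy, 19.1 kcal/mol in free energy; the correction is -1.6 kcal/mol. 117 reactions counted for the class: a median correction of -1.6 kcal/mol, four in five between -2.6 kcal/mol and -0.8 kcal/mol; here it lies inside that range. Among these reactions a correction of -1.6 kcal/mol brought the electronic barrier to the one in free energy, within a margin of 1.0 kcal/mol, in at least four cases in five. 20.7 kcal/mol less 1.6 kcal/mol leaves 19.1 kcal/mol; computed: 19.1 kcal/mol; the gap, 0.0 kcal/mol, lies inside the margin.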